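`[CH2:7]=[N+:1]=[N-:6].C[C:9](C)=[CH:3]C1CCC1`

Two bonds have to be made, C7-C3 and N6-C9, and I read them off the step as drawn: `[CH2:7]=[N+:1]=[N-:6].C[C:9](C)=[CH:3]C1CCC1>>C[C:9]1(C)[N:6]=[N:1][CH2:7][C@@H:3]1C1CCC1`. Nothing in the drawing breaks outright. C7-N1 drops to a single bond. C3-C9 drops to a single bond. I place the atoms now. C7 is the methylene end of the three-atom chain, and N6 is its other end. C3 carries the cyclobutyl ring, and C9 carries the two methyl groups. The drawn product holds a ring of five atoms: C9, N6, N1, C7 and C3. As drawn, from left to right, this step is a 1,3-dipolar cycloaddition of a diazo compound to an alkene.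

The saddle point and the minima on both sides were optimised at B3LYP-D3(BJ)/def2-SVP. Every other level is a single point on those geometries. How high is the barrier? How far does that number differ from level to level? Before any number, I fix one convention: energies are given in electronic energy at B3LYP-D3(BJ)/def2-SVP in the gas phase and a barrier is counted from the separated molecules, unless something else is named.

I start with the geometry's own level, where the calculation gives a barrier of 14.4 kcal/mol at B3LYP-D3(BJ)/def2-SVP in the gas phase, in electronic energy, above the separated molecules. The next level keeps the functional of the geometry and changes the basis set. That single point comes to a barrier of 17.0 kcal/mol at B3LYP-D3(BJ)/def2-TZVP//B3LYP-D3(BJ)/def2-SVP in the gas phase, in electronic energy, above the separated molecules. Now I change both functional and basis set, and I get a barrier of 15.7 kcal/mol at M06-2X/6-31G(d)//B3LYP-D3(BJ)/def2-SVP in the gas phase, in electronic energy, above the separated molecules. Two levels remain. The one that shares its basis set with the geometry's level yields a barrier of 17.4 kcal/mol at ωB97X-D/def2-SVP//B3LYP-D3(BJ)/def2-SVP in the gas phase, in electronic energy, above the separated molecules. The other one shares its basis set with the second level, and there I find a barrier of 18.1 kcal/mol at ωB97M-V/def2-TZVP//B3LYP-D3(BJ)/def2-SVP in the gas phase, in electronic energy, above the separated molecules.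

What about the other end of the path, with the ring closed? I take the levels in the same order. I begin with a reaction energy of -33.9 kcal/mol at B3LYP-D3(BJ)/def2-SVP in the gas phase, in electronic energy, between the separate, relaxed molecules of the two sides. Then comes a reaction energy of -29.5 kcal/mol at B3LYP-D3(BJ)/def2-TZVP//B3LYP-D3(BJ)/def2-SVP in the gas phase, in electronic energy, between the separate, relaxed molecules of the two sides. Next stands a reaction energy of -44.0 kcal/mol at M06-2X/6-31G(d)//B3LYP-D3(BJ)/def2-SVP in the gas phase, in electronic energy, between the separate, relaxed molecules of the two sides. After it I have a reaction energy of -41.9 kcal/mol at ωB97X-D/def2-SVP//B3LYP-D3(BJ)/def2-SVP in the gas phase, in electronic energy, between the separate, relaxed molecules of the two sides. I close this list with a reaction energy of -40.2 kcal/mol at ωB97M-V/def2-TZVP//B3LYP-D3(BJ)/def2-SVP in the gas phase, in electronic energy, between the separate, relaxed molecules of the two sides.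

Now I set each single point against the geometry's own level, one at a time. In electronic energy in the gas phase, the change from B3LYP-D3(BJ)/def2-SVP to B3LYP-D3(BJ)/def2-TZVP//B3LYP-D3(BJ)/def2-SVP raises the barrier, counted from the separated molecules, by 2.6 kcal/mol. I go on to the third level: in electronic energy in the gas phase, the change from B3LYP-D3(BJ)/def2-SVP to M06-2X/6-31G(d)//B3LYP-D3(BJ)/def2-SVP raises the barrier, counted from the separated molecules, by 1.3 kcal/mol. For the fourth, in electronic energy in the gas phase, the change from B3LYP-D3(BJ)/def2-SVP to ωB97X-D/def2-SVP//B3LYP-D3(BJ)/def2-SVP raises the barrier, counted from the separated molecules, by 3.0 kcal/mol. And for the fifth, in electronic energy in the gas phase, the change from B3LYP-D3(BJ)/def2-SVP to ωB97M-V/def2-TZVP//B3LYP-D3(BJ)/def2-SVP raises the barrier, counted from the separated molecules, by 3.7 kcal/mol.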